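In `[CH:5]#[N+:6][NH-:7].C1C[C:4](=[O:2])C1>>C1C[C:4]2(C1)[NH:7][N:6]=[CH:5][O:2]2`, the bonds to be made are C5-O2 and N7-C4, and no bond has to break outright. As drawn, from left to right, this step is a 1,3-dipolar cycloaddition of a nitrile imine to a carbonyl group. One partner, `[CH:5]#[N+:6][NH-:7]`, is a chain of three atoms: C5 carries one hydrogen and is triply bonded to N6, which bears the positive charge, and N6 is bonded to N7, which carries one hydrogen and the negative charge. The other partner, `[O:2]=[C:4]1CCC1`, is cyclobutanone: C4 is the carbonyl carbon, doubly bonded to O2 and held in a four-membered ring with three further carbons. C5-N6 drops to a double bond, and O2-C4 drops to a single bond. The product, `[CH:5]1=[N:6][NH:7][C:4]2(CCC2)[O:2]1`, has a five-membered ring of C4, N7, N6, C5 and O2, and it carries no formal charges. C4 now bears O2, N7 and two ring carbons, and it belongs to both rings. A barrier is counted from the separated molecules; the barriers told here are electronic energies, all at B3LYP-D3(BJ)/def2-SVP; nothing was optimised in a solvent model: the gas-phase geometries are kept, and the energy in such a model is computed on them as they are. This step's barrier stands at 7.9 kcal/mol in the gas phase and at 11.4 kcal/mol in a conductor-like polarizable continuum model of acetonitrile; the shift with the change of medium is +3.5 kcal/mol. Across the 54 steps counted in this class, the shifts centre on a median of +2.9 kcal/mol, with eight of ten inside +1.8 kcal/mol to +4.0 kcal/mol; this step, itself counted, lies within that span. As for a further step of this class, its barrier in the gas phase plus 2.9 kcal/mol stands for the one in the conductor-like model of acetonitrile, in most cases within 1.1 kcal/mol (so far does the span reach from its median); the margin takes up the spread of the shift: how near a continuum model comes to a real solvent is another matter. This step's barrier by the rule is 7.9 kcal/mol plus 2.9 kcal/mol, which is 10.8 kcal/mol; the calculation in the conductor-like model of acetonitrile gives 11.4 kcal/mol; the gap, 0.6 kcal/mol, lies inside the margin; the barrier in the gas phase, left as it is, lies 3.5 kcal/mol from the value computed in the conductor-like model of acetonitrile.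

How often such an estimate holds was counted on some computed cases of the class; for further cases it may hold less often.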